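Which bonds, named by their atom labels, have to be made and broken in `[CH:2]#[N+:4][S-:5].C[C:1](C)=[CH:6]c1ccccc1F>>C[C:1]1(C)[CH:2]=[N:4][S:5][C@@H:6]1c1ccccc1F`?

The step drawn here, read from left to right, is a 1,3-dipolar cycloaddition of a nitrile sulfide to an alkene.

C2-C1 forms and S5-C6 forms. No atom leaves either molecule, and neither molecule loses a group. Two bonds that are already there change as drawn: C1-C6 drops to a single bond, and C2-N4, a triple bond on the left, is a double bond on the right.

What does each molecule bring to these bonds? The nitrile sulfide is an open chain of three heavy atoms, C2, N4 and S5. C2 is its carbon end and bears one hydrogen. N4 stands in the middle with a formal positive charge, and S5 is the sulfur end with a formal negative charge. The alkene has its double bond between C1 and C6. C1 bears two methyl groups. C6 bears one hydrogen and a benzene ring, and that ring has a fluorine on the carbon next to the one joined to C6.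

Which end of the chain meets which end of the alkene? The carbon end C2 meets C1, the carbon with the two methyl groups. The sulfur end S5 meets C6, the carbon with the fluorinated ring.

What is new in the product? A ring of five atoms, C1, C2, N4, S5 and C6, now holds both new bonds, and the formal charges are gone. C1 has four carbon neighbours, and C6 is a stereocentre, drawn with one configuration.

Counted from the separated molecules: electronic energies, gas phase, geometries from B3LYP-D3(BJ)/def2-SVP throughout. The barrier of this step: 6.1 kcal/mol at B3LYP-D3(BJ)/def2-SVP; 8.4 kcal/mol at B3LYP-D3(BJ)/def2-TZVP; the move, +2.3 kcal/mol. Its class, 453 steps computed alike, has a median of +3.0 kcal/mol for that change, with eight of ten from +2.2 kcal/mol to +4.1 kcal/mol: this step lies inside that span. A next step of this class computed alike: its barrier at B3LYP-D3(BJ)/def2-SVP plus the class's median, give or take 1.1 kcal/mol, is what to expect at B3LYP-D3(BJ)/def2-TZVP: it held in eight of ten or more of these steps. On this step itself 6.1 kcal/mol with the median added gives 9.1 kcal/mol, 0.7 kcal/mol from the 8.4 kcal/mol at B3LYP-D3(BJ)/def2-TZVP: within that allowance.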